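Note to self: work this one from the drawing. In `CCOC[C:1](COCC)=[O+:9][O-:6]` two identical arms sit on C1, each a methylene group carrying an ethoxy group, and C1 holds no hydrogen. C1 has a double bond to O9. O9 has the formal plus charge and is joined to O6, the end of the chain, which has the formal minus charge. The partner `[OH2:2]` is water, with O2 holding H2 and a second hydrogen. The step as drawn: `CCOC[C:1](COCC)=[O+:9][O-:6].[OH2:2]>>CCOC[C:1](COCC)([O:9][OH:6])[OH:2]`. The step drawn here, read from left to right, is a gas-phase addition of the O-H bond of a single water or alcohol molecule across a carbonyl oxide.

Now compare the two sides. On the right C1 still holds both arms and now also holds O2 as a hydroxy group, so C1 has four single bonds. O9 and O6 remain joined, and the former H2 sits on O6, which gives a hydroperoxy group on C1. The formal charges are gone. Bond by bond: C1-O2 forms and O6-H2 forms, so there are two new bonds. O2-H2 breaks. C1-O9 drops to a single bond. The oxygen of water goes to C1, its hydrogen H2 goes to O6, and the second hydrogen stays on O2.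

Energies are given in electronic energy at B3LYP-D3(BJ)/def2-SVP in the gas phase, unless something else is named, and a barrier is counted from the complex of the two partners. Also, by bond order is meant the Wiberg bond order in the IAO basis.

Take C1, O2, O6 and H2, and read the distances between them. 1% into the stretch of the path in which the bonds change, the electronic energy at B3LYP-D3(BJ)/def2-SVP in the gas phase stands at 3.2 kcal/mol above the complex of the two partners; C1-O2 is 2.26 Å long (bond order 0.15), O6-H2 is 1.82 Å long (0.11), O2-H2 is 0.99 Å long (0.77).

Where does the transition state lie? The transition state lies at 28% of the stretch of the path in which the bonds change. How high is it? The climb to it comes out as a 4.1 kcal/mol barrier in electronic energy above the complex of the two partners at B3LYP-D3(BJ)/def2-SVP in the gas phase. Beside it stands a 6.1 kcal/mol barrier in electronic energy above the complex of the two partners at ωB97M-V/def2-TZVP//B3LYP-D3(BJ)/def2-SVP in the gas phase.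

And how far have the bond changes come at that saddle point? Judged by how far the bond changes have come at the transition state, 19% on average (under 40% early, over 60% late), the transition state is early; the per cent of the stretch says where it lies on the way, which is another measure. Which of the two new bonds has come further, C1-O2 or O6-H2? C1-O2 is further along than O6-H2 at the transition state. And how does C1-O2 stand against the breaking O2-H2? At the transition state, C1-O2 is further along than O2-H2.

Now the hydrogen H2 between its two oxygens: do O6-H2 and O2-H2 change together or one after the other? Along the path O6-H2 and O2-H2 change together.

Back to the same four atoms, C1, O2, O6 and H2. 50% into the stretch of the path in which the bonds change, the electronic energy at B3LYP-D3(BJ)/def2-SVP in the gas phase stands at 1.2 kcal/mol below the complex of the two partners; C1-O2 is 1.85 Å long (bond order 0.58), O6-H2 is 1.22 Å long (0.50), O2-H2 is 1.28 Å long (0.39). The point at 50% of that stretch is not the path's end: its energy stands 36.2 kcal/mol above the minimum at the product end of the path. The calculation gives a reaction energy in electronic energy between the minima at the two ends of the path at B3LYP-D3(BJ)/def2-SVP in the gas phase that comes to -37.4 kcal/mol.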